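Question: in the step `C[O:4][CH:8](C)/[N:5]=[CH:3]/N>>C[O:4][CH:3](N)/[N:5]=[CH:8]/C`, what changes in the bonds, and what margin belongs on the barrier of a further step of its class?

The ring of atoms in which the bonds change holds four atoms at the saddle point, in the sequence C3, O4, C8, N5. The steps classed with this one are steps that start from one molecule, taken from a public data set and computed anew; they share one pattern of bonds with it: a carbon-oxygen bond forms, a carbon-oxygen bond breaks, a carbon-nitrogen single bond becomes a double bond and a carbon-nitrogen double bond becomes a single bond. The class takes in which changing bonds share an atom and leaves out all else in a structure; in size the members go up to 9 non-hydrogen atoms.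

The reactant is an open chain, with no ring as drawn. Its nitrogen N5 joins the two reacting carbons, by a single bond to C8 and by a double bond to C3. C8 is a saturated carbon and bears four groups: the methoxy oxygen O4, a methyl group, a hydrogen and N5. C3 bears a hydrogen and an amino group besides N5, and has no oxygen on it. The double bond at N5 is drawn trans, with C8 and the amino group on opposite sides of it.

In the step, O4 changes its carbon partner. C3-O4 forms, and C8-O4 breaks. C3-N5 drops to a single bond, and C8-N5 rises to a double bond. What is new in the product is the methoxy group on C3, which now bears O4, the amino group, a hydrogen and N5, and the double bond from N5 to C8, which now bears a methyl group and a hydrogen besides N5.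

The two barriers told here count from the minimum at the reactant end of the path; in this class one molecule passes through the saddle point; all at B3LYP-D3(BJ)/def2-SVP, geometries and harmonic frequencies too, as an ideal gas at 298.15 K and 1 atm. To reach a free energy of activation the electronic barrier is corrected for zero-point energy, for thermal enthalpy and, through minus the temperature times its change, for entropy. In electronic energy the barrier is 48.6 kcal/mol, in free energy 45.7 kcal/mol: this step's correction comes to -2.9 kcal/mol. The entropy term alone comes to -0.3 kcal/mol: a single molecule keeps its translation and nearly all its rotation on the way to the saddle point. Over 66 counted steps of the class: a median correction of -1.5 kcal/mol, -2.9 kcal/mol to -0.5 kcal/mol for four in five; this step's correction lies at the lower end of that range. Taking 1.5 kcal/mol off the electronic barrier of each of these steps gave the one in free energy to within 1.4 kcal/mol in at least four cases in five: the margin to keep. 48.6 kcal/mol less 1.5 kcal/mol leaves 47.1 kcal/mol; computed: 45.7 kcal/mol; the gap, 1.4 kcal/mol, lies inside the margin.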